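What has to happen to turn this isocyanide into a nitrile, and how high is the barrier?

Start with the bonds. In `CC(=O)N(C)C[CH2:8][N+:3]#[C-:9]>>CC(=O)N(C)C[CH2:8][C:9]#[N:3]`, C8-C9 forms and C8-N3 breaks, and those are the two bonds that change. Let us read the left side slowly. C8 is a methylene carbon, and here it is bonded to N3. N3 carries a formal positive charge and is joined by a triple bond to C9, which carries a formal negative charge and has no further neighbour. So the atoms at that end of the chain run C8, N3, C9, with nitrogen in the middle.

Now the right side. C8 is bonded to C9, C9 is joined by a triple bond to N3, and N3 is the terminal atom. The atoms now run C8, C9, N3, with carbon in the middle, and neither of the two formal charges remains. The pair N3 and C9 is held by a triple bond on both sides as drawn; what changes is which of its two atoms holds C8. Nothing is added and nothing leaves, so the two structures are isomers.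

What about the rest of the molecule? C8 is attached to a second methylene group, and that group is bonded to a nitrogen that also bears a methyl group and an acetyl group, which makes a tertiary amide. This end is drawn identically on both sides. Neither molecule contains a ring as drawn. At C8, one carbon-nitrogen bond is exchanged for one carbon-carbon bond.

Each number in a solvent rests on single points at the gas-phase geometries, in electronic energy at B3LYP-D3(BJ)/def2-SVP, and is set against the gas phase; the barrier is counted from the minimum at the reactant end of the path; up to 0.5 kcal/mol counts as about the same. For this rearrangement the calculation finds a barrier of 43.2 kcal/mol in the gas phase. For acetonitrile, the conductor-like model raises the barrier by 0.8 kcal/mol; SMD raises it by 0.1 kcal/mol: the second counts as about the same as in the gas phase. For toluene, the conductor-like model raises the barrier by 0.4 kcal/mol; SMD lowers it by 0.1 kcal/mol: both count as about the same as in the gas phase. In the conductor-like model the barrier comes out about the same in acetonitrile and in toluene: 0.4 kcal/mol apart. Charges are IAO charges. As drawn, C8 is the methylene carbon at the end of the chain, N3 is the nitrogen of the isocyanide group and C9 is its terminal carbon, and at these atoms C8-C9 forms and C8-N3 breaks. Signs aside, the labelled atoms bear about as much charge at the transition state as at the reactant end of the path. Take 100 steps computed alike whose labelled atoms bear about as much charge, signs aside, at the transition state: acetonitrile in the conductor-like model lowers the barrier in 51 of them, leaves it about the same in 33 and raises it in 16; this step is among the 16 with the higher barrier; in SMD acetonitrile leaves this step's barrier about the same.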